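`Fc1ccc([C@H:3]2[CH:9]=[CH:2][S:7]2)cc1>>Fc1ccc(/[CH:3]=[CH:9]/[CH:2]=[S:7])cc1`

`c1ccc(O[C@H:3]2[CH:9]=[CH:2][S:7]2)cc1>>c1ccc(O/[CH:3]=[CH:9]/[CH:2]=[S:7])cc1`

The two reactions drawn here belong to one class: read from left to right, each is a four-electron ring opening of a 2H-thiete.

The single change between the two structures is the group on C3: the 4-fluorophenyl member carries a 4-fluorophenyl group there, the phenoxy member a phenoxy group. In the 4-fluorophenyl member a carbon of the benzene ring is bonded directly to C3, and the fluorine stands para to that carbon. In the phenoxy member an oxygen atom links C3 to an unsubstituted phenyl ring. Each reactant is a ring of four atoms, closed in the sequence S7, C2, C9, C3, with a double bond between C2 and C9. C3 is the saturated ring carbon: it bears one hydrogen, the varied group, S7 and C9. The bond changes are the same in both members. S7-C3 breaks, and no new bond forms between atoms that were apart. C2-C9 drops to a single bond, C9-C3 rises to a double bond, and S7-C2 rises to a double bond. The varied group sits directly on C3, an atom that loses a bond. Each product is an open chain: S7 is doubly bonded to the terminal C2, C2 is joined to C9, and C9 is doubly bonded to C3, where the varied group stands trans to C2 as drawn.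

Two barriers that lie 1.0 kcal/mol or less apart count as too close to call; the two barriers have the same kind of zero: the reactant at its lowest located minimum; no structure is optimised anew for the other kind of energy: geometries and harmonic frequencies are those of B3LYP-D3(BJ)/def2-SVP; the level and the medium stay the same throughout: B3LYP-D3(BJ)/def2-SVP, in the gas phase; a zero-point-corrected energy holds the electronic energy and the zero-point energy of the harmonic vibrations.

In electronic energy one finds a barrier of 14.0 kcal/mol for the 4-fluorophenyl member and of 7.8 kcal/mol for the phenoxy member; the phenoxy member's is the lower by 6.2 kcal/mol.

In the zero-point-corrected energy, the 4-fluorophenyl member has a barrier of 13.2 kcal/mol and the phenoxy member one of 7.1 kcal/mol, a gap of 6.1 kcal/mol with the phenoxy member as the lower.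

The change from electronic energy to the zero-point-corrected energy moves the 4-fluorophenyl member's barrier by -0.8 kcal/mol and the phenoxy member's by -0.7 kcal/mol; the gap, the phenoxy member's barrier less the 4-fluorophenyl member's, goes from -6.2 kcal/mol to -6.1 kcal/mol: a move of 0.1 kcal/mol.

With 54 pairs of 45 reactions of this class counted, a single barrier moves by a median of 0.9 kcal/mol, the gap of a pair by a median of 0.1 kcal/mol, signs left aside; eight of ten gaps stay within 0.4 kcal/mol; 37 of the pairs have a gap that is called in electronic energy: in the zero-point-corrected energy the order is kept in 37 of these, turned round in none and too close to call in none; this pair is among those counted.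

If a further pair of this class is in question, the gap in electronic energy carries over to the zero-point-corrected energy as it is, within 0.4 kcal/mol in eight cases of ten; the barriers themselves move at least twice as far: 0.9 kcal/mol in the median against 0.1 kcal/mol; how true the harmonic treatment is lies outside these numbers.

This pair's own move of the gap, 0.1 kcal/mol, lies within the 0.4 kcal/mol that covers eight cases of ten; the pair's order holds: the phenoxy member has the lower barrier in electronic energy and in the zero-point-corrected energy.

How often such an estimate holds was counted on some computed cases of the class; for further cases it may hold less often.

Outside that comparison, on the same geometries, the more reliable ωB97M-V/def2-TZVP gives electronic barriers of 21.6 kcal/mol for the 4-fluorophenyl member and 14.4 kcal/mol for the phenoxy member.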